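`[CH:5]#[N+:9][S-:8].CC(=O)c1ccc([C:2]#[CH:7])cc1`

Bonds to make: C5-C7 forms and S8-C2 forms. Nothing breaks outright. C5-N9 and C7-C2 are triple bonds as drawn, and each ends as a double bond in a Kekulé drawing of the product. The whole change, with labels on the reacting atoms: `[CH:5]#[N+:9][S-:8].CC(=O)c1ccc([C:2]#[CH:7])cc1>>CC(=O)c1ccc(-[c:2]2[s:8][n:9][cH:5][cH:7]2)cc1`.

First molecule: `C#[N+][S-]`, labelled `[CH:5]#[N+:9][S-:8]`. It is a chain of three heavy atoms. C5 is the carbon end and carries one hydrogen, the only substituent on the chain. N9 sits in the middle with the formal plus charge. S8 is the other end, with the formal minus charge, and is bonded to nothing but N9.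

Second molecule: `C#Cc1ccc(C(C)=O)cc1`, labelled `CC(=O)c1ccc([C:2]#[CH:7])cc1`. It is a benzene ring with two groups para to each other, an acetyl group and an ethynyl group. C2 is the alkyne carbon attached to the ring, so the aryl group is the substituent on C2. C7 is the terminal alkyne carbon and carries one hydrogen. The acetyl group stands on no reacting atom: it is attached to the ring carbon para to the one that bears C2.

Product: `CC(=O)c1ccc(-c2ccns2)cc1`, labelled `CC(=O)c1ccc(-[c:2]2[s:8][n:9][cH:5][cH:7]2)cc1`. Walking round the new ring gives C2, S8, N9, C5, C7 and back to C2. That ring is an isothiazole, five atoms with sulfur and nitrogen adjacent. S8 and N9 stay bonded to each other, as in the starting chain. C2 keeps the aryl group and sits next to S8. C5 and C7 each keep their hydrogen. The acetyl group comes through unchanged, para on the benzene ring, which now links to the isothiazole at C2.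

This reaction's class has a card, which rests on 41 reactions of our own computing; each is, as drawn, a 1,3-dipolar cycloaddition of a nitrile sulfide to an alkyne, and has a path that joins its two ends; all of them are computed here along the path that bonds the substituted carbon of the alkyne to the sulfur end of the dipole, and pair a nitrile sulfide with a terminal alkyne. Energies are electronic energies at ωB97M-V/def2-TZVP//B3LYP-D3(BJ)/def2-SVP in the gas phase; a barrier counts from the separated molecules. The card's median barrier is 8.4 kcal/mol, and eight of ten of its barriers lie between 5.6 kcal/mol and 11.5 kcal/mol. How far such an estimate carries, the members show: left out in turn and given the median of the others, they are missed by 1.9 kcal/mol on the mean; for 44% of them the estimate lies within two kcal/mol. Left out in its turn, this reaction is given 8.4 kcal/mol. The barrier from the calculation itself is 11.1 kcal/mol. That lies inside the span of the card's middle eight tenths. At 2.7 kcal/mol too low, the estimate's miss is larger than the card's mean error of 1.9 kcal/mol. At the saddle point, for C5-C7 eight of ten of the card's reactions have 2.16 Å to 2.36 Å, the card estimates 2.24 Å, and the calculation gives 2.22 Å; for S8-C2 eight of ten of the card's reactions have 2.71 Å to 3.32 Å, the card estimates 2.84 Å, and the calculation gives 3.10 Å. The saddle point is early, judged by how far the bond changes have come.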